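What could the forecaster see, and what not? It saw the labelled structures and the bonds that change, and it saw no energy and no length: `[O:7]([c:3]1[cH:8][c:1](ccc1NC(=O)OC(C)(C)C)-c1c2c(N)ncnc2n(CCN2CCC(CC2)N(C)C)n1)[C:6](C)([CH:10]=[CH2:5])C>>C1C=[C:1](c2nn(CCN3CCC(N(C)C)CC3)c3c2c(ncn3)N)[C@H:8]([C:3](C=1NC(OC(C)(C)C)=O)=[O:7])[CH2:5][CH:10]=[C:6](C)C`. This is the Claisen rearrangement of an allyl aryl ether. What do the drawings themselves say? In the reactant, O7 joins the ring carbon C3 to C6, and C6 carries two methyl groups and the vinyl group made of C10 and C5. C3 has two ring neighbours: C8, which bears a hydrogen, and the carbon with the carbamate nitrogen. C8 is also bonded to C1, which carries the heteroaryl group. In the product, the new bond C5-C8 forms and C6-O7 breaks. O7-C3 becomes double, C10-C6 becomes double, and C5-C10 becomes single. The drawings are silent on the rest. What has to be known is how high the barrier stands and how long the two drawn bonds are at the saddle point.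

The forecaster reasoned that the barrier had to pay for giving up the aromatic ring. It expected the two methyl groups on C6 to matter most. The forecaster reasoned that they would stabilise a developing allyl-cation-like or radical-like fragment and would weaken the carbon-oxygen bond. The trisubstituted double bond in the product should help further. The carbamate nitrogen should give a small extra push. The forecaster judged that these effects would bring the barrier down from that of simple allyl aryl ethers. The forecaster expected the tertiary centre at C6 to leave C6-O7 much stretched at the transition state. C5-C8 should remain long there.

Now for the numbers, and for what they rest on. For all that follows, the zero is the minimum at the start of the path, with gas-phase electronic energy. The energies and geometries were taken from the neural network potential OrbMol v2.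

What is the barrier, then? The computation gives a 30.5 kcal/mol barrier. The blind guess of 30.0 kcal/mol for the barrier turned out 0.5 kcal/mol too low. And what is the energy balance of the step? It comes to a 4.0 kcal/mol reaction energy from the first minimum to the last. One starting conformer underlies the barrier.

What state are the bonds in at the transition state? The Wiberg bond orders are those of GFN2-xTB. The two drawn bonds show C5-C8 with a bond order of 0.32 at the saddle point and C6-O7 with a bond order of 0.26. Around C3 and C8 the same structure has C3-C8 with a bond order of 1.22, C8-C1 with a bond order of 1.23 and O7-C3 with a bond order of 1.43. In the three-carbon chain one finds C10-C6 with a bond order of 1.40 and C5-C10 with a bond order of 1.50.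

What about the distances? The reactant has C6-O7 of length 1.46 Å at the path's reactant end. The computed saddle point shows C6-O7 at 2.15 Å in the transition state, and the forecast of 2.35 Å for C6-O7 turned out 0.20 Å too long. The new bond appears in the product as C5-C8 at 1.57 Å at the end of the path. The saddle point shows C5-C8 measuring 2.20 Å in the transition state. The forecast of 2.50 Å for C5-C8 came out 0.30 Å too long. The potential approximates ωB97M-V/def2-TZVPD. One shift fitted to DFT on like steps lowered the energy of the saddle point by three tenths of a kcal/mol.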